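Student: Which bonds change in `N#CC[C:2]#[N+:8][S-:7].C1C[C:9](=[O:5])CCO1>>N#CC[C:2]1=[N:8][S:7][O:5][C:9]12CCOCC2`, and what does the barrier of this step look like?

Tutor: Two bonds have to be made, C2-C9 and S7-O5, while C2-N8 drops to a double bond and C9-O5 drops to a single bond. As drawn, from left to right, this step is a 1,3-dipolar cycloaddition of a nitrile sulfide to a carbonyl group. This way round is one of two ways in which these two partners could add; calculation alone does not settle which way such partners take in an experiment.

Take the two molecules in turn. The nitrile sulfide is an open chain: a cyanomethyl group stands on C2, C2 is triply bonded to N8, and N8 is bonded to S7. N8 carries a formal plus charge and S7 a formal minus charge. The carbonyl partner is a six-membered ring of five carbons and one oxygen. Its carbonyl carbon C9 bears O5 and lies two methylene groups from the ring oxygen on either side. In the product, both formal charges are gone. A new five-membered ring runs through C2, N8, S7, O5 and C9. C9 has four single bonds, to O5, to C2 and to two methylene groups, and it belongs to both rings.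

A solvent model enters by single points alone, on the geometries optimised in the gas phase; all barriers rest on electronic energies from B3LYP-D3(BJ)/def2-SVP; a barrier is counted from the separated molecules. This step has a barrier of 14.1 kcal/mol in the gas phase and one of 18.6 kcal/mol in a conductor-like polarizable continuum model of acetonitrile, and the shift is +4.5 kcal/mol. Looking at all 49 counted steps of this class, the median shift of the barrier is +3.8 kcal/mol; eight of ten lie between +2.1 kcal/mol and +5.4 kcal/mol; this step, itself not counted, lies within that span; this step carries the note above, and most steps with such a note were left out of such counts. As for a further step of this class, its barrier in the gas phase plus 3.8 kcal/mol stands for the one in the conductor-like model of acetonitrile, plus or minus 1.7 kcal/mol, the span's greatest distance from the median; such a margin leaves the continuum model's own error aside. On the present step 14.1 kcal/mol plus 3.8 kcal/mol comes out at 17.9 kcal/mol; computed in the conductor-like model of acetonitrile, the barrier is 18.6 kcal/mol, a distance of 0.7 kcal/mol, inside the margin; without the 3.8 kcal/mol of the rule the gap is 4.5 kcal/mol.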